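How does this ring lose carbon dioxide to leave a diene, and how high is the barrier on the way?

Let us begin at the reactant end of the path, with the molecule exactly as drawn, `O=[C:8]1[CH2:3][C:7](Cl)=[C:4](C(F)(F)F)[CH2:1][O:5]1`. Walk round its ring with me, using the labels of the reaction given below. C8 is the carbonyl carbon: it carries an oxygen outside the ring and is bonded to the ring oxygen O5 and to the methylene carbon C3. C3 is joined to C7, which bears the chlorine. C7 is double-bonded to C4, which bears the trifluoromethyl group. C4 is joined to the other methylene carbon, C1, and C1 is joined to O5, which closes a six-membered ring.

Here is the whole change, with those labels in place: `O=[C:8]1[CH2:3][C:7](Cl)=[C:4](C(F)(F)F)[CH2:1][O:5]1>>O=[C:8]=[O:5].FC(F)(F)[C:4]([C:7](Cl)=[CH2:3])=[CH2:1]`.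

The step drawn here, read from left to right, is a retro-hetero-Diels-Alder loss of carbon dioxide from a 3,6-dihydro-2-pyranone to a diene.

Now do the bookkeeping that anyone can do from the drawing. Two molecules stand on the right, so the ring has to come apart at two places. C3-C8 breaks and C1-O5 breaks. No new bond joins atoms that were apart: every bond that changes links atoms already linked in the ring. C3-C7 rises to a double bond, C4-C1 rises to a double bond, and C7-C4 drops to a single bond. O5-C8 rises to a double bond as well, and C8, with the oxygen it already carries, leaves as carbon dioxide. The four carbons C3, C7, C4 and C1 stay in one chain, the diene, with the chlorine still on C7 and the trifluoromethyl group still on C4.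

The drawing leaves three things open. How high is the barrier? Where along the path does the transition state lie? And do the two ring bonds break together or one after the other?

To follow the path, the terms have to be fixed. The level is B3LYP-D3(BJ)/def2-SVP in the gas phase and the energies are given in electronic energy, unless something else is named; a barrier is counted from the minimum at the reactant end of the path. Further, by bond order is meant the Wiberg bond order in the IAO basis, by charge the IAO charge.

Look at the two bonds that break, C3-C8 and C1-O5: 23% into the stretch of the path in which the bonds change, the electronic energy at B3LYP-D3(BJ)/def2-SVP in the gas phase stands at 26.7 kcal/mol above the minimum at the reactant end of the path; C3-C8 is 1.58 Å long (bond order 0.88), C1-O5 is 1.83 Å long (0.71).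

Now go on to the top of the energy profile, keeping your eye on the same two bonds. The transition state comes at 52% of the stretch of the path in which the bonds change, and judged by how far the bond changes have come, the transition state is central. Look at the molecule at that saddle point: 52% into the stretch of the path in which the bonds change, the electronic energy at B3LYP-D3(BJ)/def2-SVP in the gas phase stands at 39.8 kcal/mol above the minimum at the reactant end of the path; C3-C8 is 1.80 Å long (bond order 0.58), C1-O5 is 2.14 Å long (0.29). The point at 52% of that stretch is not the path's end: its energy stands 41.2 kcal/mol above the minimum at the product end of the path. The step has a -1.4 kcal/mol reaction energy in electronic energy between the minima at the two ends of the path at B3LYP-D3(BJ)/def2-SVP in the gas phase.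

How high, then, is the barrier you asked about? The saddle point stands at a barrier of 39.8 kcal/mol in electronic energy above the minimum at the reactant end of the path at B3LYP-D3(BJ)/def2-SVP in the gas phase. Beside it stands a barrier of 44.8 kcal/mol in electronic energy above the minimum at the reactant end of the path at ωB97M-V/def2-TZVP//B3LYP-D3(BJ)/def2-SVP in the gas phase.

That leaves the sequence of the two breaking bonds. Along the path the bonds change in one stage, and along the path C3-C8 lags behind C1-O5. Where does each of them reach its midway mark? C1-O5 is half changed at 41% of the stretch of the path in which the bonds change, and C3-C8 is half changed at 59% of that stretch.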